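`CC(=O)N[c:1]1o[cH:9][cH:3][cH:4]1.NC(=O)[CH:2]=[CH2:7]`

Six atoms make up the ring in which the bonds change at the saddle point: C1, C4, C3 and C9 of the furan `CC(=O)Nc1ccco1`, and C2 and C7 of acrylamide, `C=CC(N)=O`. With the labels in place the step reads `CC(=O)N[c:1]1o[cH:9][cH:3][cH:4]1.NC(=O)[CH:2]=[CH2:7]>>CC(=O)N[C@@:1]12O[C@@H:9]([CH:3]=[CH:4]1)[C@@H:2](C(N)=O)[CH2:7]2`. C1 is the furan carbon that carries the acetamido group, and C9 is the carbon on the other side of the ring oxygen. In the alkene, C2 bears the carboxamide group and C7 is the methylene end.

The drawn structures fix what has to happen. C1-C7 forms and C9-C2 forms, so that the methylene end is joined to the substituted furan carbon. C1-C4 drops to a single bond, C3-C9 drops to a single bond, and C7-C2 drops to a single bond. C4-C3 rises to a double bond. The product `CC(=O)N[C@:1]12[CH:4]=[CH:3][C@H:9](O1)[C@@H:2](C(N)=O)[CH2:7]2` is an oxygen-bridged bicycle in which the former furan oxygen spans C1 and C9. The located transition state is the endo one, with the acrylamide carbonyl group s-cis to the C7-C2 double bond.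

Saddle point and minima on both sides were optimised at B3LYP-D3(BJ)/def2-SVP in the gas phase; each further level is a single point on those structures. Two questions are open. How high is the barrier at the level of the geometries, and what do the other levels make of it? On the convention used here, energies are given in electronic energy at B3LYP-D3(BJ)/def2-SVP in the gas phase, unless something else is named, and a barrier is counted from the separated molecules.

At the level of the optimisation itself the step has a barrier in electronic energy above the separated molecules at B3LYP-D3(BJ)/def2-SVP in the gas phase that comes to 15.7 kcal/mol. It comes with a reaction energy in electronic energy between the separate, relaxed molecules of the two sides at B3LYP-D3(BJ)/def2-SVP in the gas phase that comes to -10.6 kcal/mol.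

The single point that keeps the name of the hybrid yields a barrier in electronic energy above the separated molecules at B3LYP/6-31G(d)//B3LYP-D3(BJ)/def2-SVP in the gas phase that comes to 23.9 kcal/mol. Set against B3LYP-D3(BJ)/def2-SVP, B3LYP/6-31G(d)//B3LYP-D3(BJ)/def2-SVP raises the barrier, counted from the separated molecules, by 8.3 kcal/mol, both in electronic energy in the gas phase. For the two sides of the equation this level returns a reaction energy in electronic energy between the separate, relaxed molecules of the two sides at B3LYP/6-31G(d)//B3LYP-D3(BJ)/def2-SVP in the gas phase that comes to -3.6 kcal/mol.

The remaining level assigns the step a barrier in electronic energy above the separated molecules at M06-2X/6-311+G(d,p)//B3LYP-D3(BJ)/def2-SVP in the gas phase that comes to 17.0 kcal/mol. Its companion is a reaction energy in electronic energy between the separate, relaxed molecules of the two sides at M06-2X/6-311+G(d,p)//B3LYP-D3(BJ)/def2-SVP in the gas phase that comes to -15.1 kcal/mol. Set against B3LYP-D3(BJ)/def2-SVP, M06-2X/6-311+G(d,p)//B3LYP-D3(BJ)/def2-SVP raises the barrier, counted from the separated molecules, by 1.4 kcal/mol, both in electronic energy in the gas phase.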